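`[c:7]1([n:2]([n:3]c(C(OC)=O)n1)-[c:8]1[cH:9]ccc[c:6]1C(F)(F)[F:4])[CH3:1]`

I start with the rings. A five-membered triazole ring and a benzene ring are joined by a bond from N2 to C8. A methyl ester sits on the triazole carbon next to N3.

`[c:7]1([n:2]([n:3]c(C(OC)=O)n1)-[c:8]1[cH:9]ccc[c:6]1C(F)(F)[F:4])[CH3:1]`

I read the moving part off the drawing: it is the bond N2-C8. The motion is the passage of two linked aromatic rings through one plane. Around N2-C8, C7 bears a methyl group, N3 is bare, C6 bears a trifluoromethyl group and C9 bears a hydrogen. In the flat form C7 lines up with C9, and N3 with C6. The neural network potential OrbMol v2 yielded both energies and geometries.

The forecaster first noted that the methyl on C7 and the trifluoromethyl on C6 sat on adjacent edges of the bond at the start, and reasoned that the rings stood almost perpendicular, just short of it as the groups tilted apart, because weak conjugation could not compete with the crowding. The flat form in question seemed to the forecaster the kinder of the pair, since it set large against small: the methyl against H9, and the trifluoromethyl against the lone pair of N3. Neither contact looked free. The methyl hydrogens were thought to press on H9, though the wide outer angles of a five-membered ring eased this, while N3 was pictured facing the fluorines, F4 among them, at short range, adding repulsion between lone pairs to the steric cost. The forecaster rated the trifluoromethyl contact the dearer of the pair. Some conjugation in the flat form was weighed against the loss from strained angles, and the forecaster took the pair to cancel. Splaying of the bond and rotation of the methyl and trifluoromethyl groups were counted on to relieve part of the strain, and the forecast settled on a moderate barrier.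

Now I turn to the calculation. The potential stands in for ωB97M-V/def2-TZVPD. I follow the twist first. In the form it leaves the twist about N2-C8 is about 90°, at the saddle point 0°, in the form it reaches about 90°. The guess for the twist at the start, 78°, lay about 12° too narrow. At the transition state the torsion angle C7-N2-C8-C6 comes to 180°. Next I check the bond and its angle. N2-C8 stays at 1.43 Å throughout. The angle C7-N2-C8 reads 132° at the saddle, against 128° in the form it leaves and 128° in the form it reaches. Then I look at the contacts. Where C7 passes C9, H1···H9 closes to 2.04 Å at the saddle point. On the edge where N3 faces C6, the closest contact at the transition state is N3···F4 at 2.64 Å.

Energy comes last. The measure is gas-phase electronic energy, from the first minimum, unless said otherwise. I read a 9.4 kcal/mol barrier in electronic energy. The path was traced from a single initial conformer. The forecast of 8.0 kcal/mol for the barrier in electronic energy ended up 1.4 kcal/mol too low. With thermal terms added, I get a free energy barrier of 11.9 kcal/mol at 298 K (low modes after Grimme). I compare the ends of the path. The end lies at 0.0 kcal/mol in electronic energy against the start, which counts as level. In free energy at 298 K the end lies at 0.3 kcal/mol against the start. The passage with C7 facing C6 was not computed.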